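Start with what sits on the reacting atoms in `CC[N+:4](=[CH2:8])[O-:7].CC[C:6](C)=[CH2:2]>>CC[N:4]1[CH2:8][C@@:6](C)(CC)[CH2:2][O:7]1`. N4 carries an ethyl group and is joined to O7 and to C8, and C8 is a bare methylene end. On the alkene, C2 is a methylene end too, while C6 bears a methyl and an ethyl group.

As drawn, from left to right, this step is a 1,3-dipolar cycloaddition of a nitrone to an alkene.

What has to happen? C8-C6 forms and O7-C2 forms. C8-N4 drops to a single bond, and C6-C2 drops to a single bond. The product holds a ring of five atoms: N4, C8, C6, C2 and O7.

How hard should that be? The forecaster reasoned that the two alkyl groups on C6 should raise the alkene's filled orbital slightly. It reasoned that this would help a little, but C8 would still have to approach a carbon already bearing two alkyl chains. It expected a barrier above that of an unhindered alkene. And the overall energy? The forecaster reasoned that turning a carbon-carbon pi bond and a nitrogen-carbon pi bond into two sigma bonds should be strongly exothermic. It thought the weak nitrogen-oxygen single bond left in the ring would temper that gain.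

Now for the convention: unless something else is named, an energy here is an electronic energy at ωB97M-V/def2-TZVP on geometries from B3LYP-D3(BJ)/def2-SVP in the gas phase and a barrier is counted from the separated molecules. How high is the saddle point? The calculation gives a barrier of 17.1 kcal/mol above the separated molecules, in electronic energy at ωB97M-V/def2-TZVP//B3LYP-D3(BJ)/def2-SVP in the gas phase. The blind forecast of 15.0 kcal/mol for the barrier in electronic energy above the separated molecules at ωB97M-V/def2-TZVP//B3LYP-D3(BJ)/def2-SVP in the gas phase proved 2.1 kcal/mol too low.

You can now change the kind of energy. Zero-point energy is the vibrational energy that a molecule keeps even in its lowest state. With that term included, you get a barrier of 18.5 kcal/mol above the separated molecules, in electronic energy with zero-point energy at ωB97M-V/def2-TZVP//B3LYP-D3(BJ)/def2-SVP in the gas phase. Enthalpy comes next, with a barrier of 17.8 kcal/mol above the separated molecules, in enthalpy at ωB97M-V/def2-TZVP//B3LYP-D3(BJ)/def2-SVP in the gas phase. And free energy? Here the saddle point stands at a barrier of 31.5 kcal/mol above the separated molecules, in free energy (harmonic, 1 atm) at ωB97M-V/def2-TZVP//B3LYP-D3(BJ)/def2-SVP in the gas phase. Treating the low modes after Grimme brings a barrier of 31.8 kcal/mol above the separated molecules, in free energy (low modes after Grimme, 1 atm) at ωB97M-V/def2-TZVP//B3LYP-D3(BJ)/def2-SVP in the gas phase. Changing the standard state, you reach a barrier of 29.6 kcal/mol above the separated molecules, in free energy (harmonic, 1 M) at ωB97M-V/def2-TZVP//B3LYP-D3(BJ)/def2-SVP in the gas phase, and with the Grimme treatment a barrier of 29.9 kcal/mol above the separated molecules, in free energy (low modes after Grimme, 1 M) at ωB97M-V/def2-TZVP//B3LYP-D3(BJ)/def2-SVP in the gas phase.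

From where do you count? So far the zero has been the separated molecules. Start from the complex, and the same saddle point stands at a barrier of 21.1 kcal/mol above the complex of the two partners, in electronic energy at ωB97M-V/def2-TZVP//B3LYP-D3(BJ)/def2-SVP in the gas phase. The free-energy count from that zero comes to a barrier of 25.4 kcal/mol above the complex of the two partners, in free energy (harmonic, 1 atm) at ωB97M-V/def2-TZVP//B3LYP-D3(BJ)/def2-SVP in the gas phase. Counted from the complex of the two partners the barrier in electronic energy at B3LYP-D3(BJ)/def2-SVP in the gas phase is 6.4 kcal/mol higher than counted from the separated molecules. One caution: in a basis of this size each partner borrows the other's basis functions once the two are close, which lowers the complex and the transition state by a few kcal/mol against the separated molecules (basis-set superposition).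

Where does the step lead? The path shows a -26.6 kcal/mol reaction energy between the minima at the two ends of the path, in electronic energy at ωB97M-V/def2-TZVP//B3LYP-D3(BJ)/def2-SVP in the gas phase. The step has a -20.3 kcal/mol reaction energy between the minima at the two ends of the path, in electronic energy at B3LYP-D3(BJ)/def2-SVP in the gas phase. The step also shows a -30.5 kcal/mol reaction energy between the separate, relaxed molecules of the two sides, in electronic energy at ωB97M-V/def2-TZVP//B3LYP-D3(BJ)/def2-SVP in the gas phase. The blind forecast of -27.0 kcal/mol for the reaction energy in electronic energy between the separate, relaxed molecules of the two sides at ωB97M-V/def2-TZVP//B3LYP-D3(BJ)/def2-SVP in the gas phase proved 3.5 kcal/mol too high.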